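Student: If somebody looks only at the drawn structures of this rearrangement, how high a barrier do they arrive at, and what does the transition state look like next to that?

Tutor: Let us start with what the forecaster could see, and what not. It had the two structures, the reactant `C/[CH:1]=[CH:4]\N[O:3][CH:5]=O` and the product `C[C@H:1]([CH:5]=O)[C@H:4]1N[O:3]1`, the list of bonds that change, and the method that was to be used. It had no energy, no length and no bond order from the calculation.

Read the structures yourself. In the reactant, O3 sits between the nitrogen and the formyl carbon C5, and the nitrogen is attached to C4 of a double bond whose other end, C1, carries a methyl group. In the product, C5 is attached to C1, and O3 is attached to C4, so that C4, the nitrogen and O3 make up a ring of three atoms. Two bonds form, namely C5-C1 and C4-O3. One bond, C5-O3, breaks. The bond C4-C1 drops to a single bond. The reacting atoms C1, C4, O3 and C5 form a ring of four atoms at the transition state.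

Now the reasoning. The forecaster pictured one event in which the formyl carbon leaves the oxygen for C1 while the freed oxygen closes onto C4. It reasoned that cutting the acyl-oxygen bond of an ester-like linkage should be costly. Closing a small ring of nitrogen, oxygen and carbon in the same move was expected to add to the cost. The forecaster judged the geometry awkward, since the formyl carbon would have to bridge across while the oxygen swings back. From these points the forecaster concluded that the climb would be a demanding one. The forecaster thought that the product would give up the conjugation of the starting material, so the step should cost energy or come close to that. The forecaster inferred that the transition state should therefore look like the product. The breaking bond was expected to be stretched a good way there, and the new bond from oxygen to C4 was expected to be advanced.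

Geometry comes before energy. The optimised saddle point has a single imaginary frequency of 628i cm-1, and in it the oxygen reaches toward its new partner with C4-O3 at 1.89 Å at the transition state. On that distance, the forecast of 1.90 Å for C4-O3 came out 0.01 Å too long, which counts as a hit. For scale, the finished ring has C4-O3 at 1.39 Å at the product end of the path.

The bond that the formyl carbon gives up starts with C5-O3 at 1.34 Å at the reactant end of the path. At the top of the path the calculation finds C5-O3 at 1.83 Å at the transition state. The forecast of 2.00 Å for C5-O3 came out 0.17 Å too long.

Next, the height of the climb. A convention is needed here: energies are given in electronic energy at M06-2X/def2-TZVP//B3LYP-D3(BJ)/def2-SVP in the gas phase, unless something else is named, and a barrier is counted from the minimum at the reactant end of the path. The product side comes with a reaction energy of 16.0 kcal/mol in electronic energy between the minima at the two ends of the path at M06-2X/def2-TZVP//B3LYP-D3(BJ)/def2-SVP in the gas phase. For the climb itself the computed profile has a barrier in electronic energy above the minimum at the reactant end of the path at M06-2X/def2-TZVP//B3LYP-D3(BJ)/def2-SVP in the gas phase that comes to 71.7 kcal/mol. Set against this number, the blind forecast of 45.0 kcal/mol for the barrier in electronic energy above the minimum at the reactant end of the path at M06-2X/def2-TZVP//B3LYP-D3(BJ)/def2-SVP in the gas phase came out 26.7 kcal/mol too low.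

What remains is where on the path the saddle point lies. One definition beforehand: by bond order is meant the Wiberg bond order in the IAO basis, by charge the IAO charge, at B3LYP-D3(BJ)/def2-SVP. Bond by bond, C5-C1 has covered 56% of the way to its product bond order at the transition state, and C4-O3 has covered 35% of the way to its product bond order. C5-O3 has covered 59% of the way to its product bond order. Over all of them, the three forming and breaking bonds have made 50% of their change in bond order on average. As to the look of the saddle point, the blind forecast that the transition state would be late does not hold: this is a central transition state.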